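Six atoms make up the ring in which the bonds change at the saddle point of `C[CH:5]=[CH2:8].C[CH2:7][CH2:9]N>>C/[CH:7]=[CH:9]\N.C[CH2:5][CH3:8]`: C5, C8, H7, C7, C9 and H9. A class here gathers steps in which the same bonds change; in this step two carbon-hydrogen bonds form, two carbon-hydrogen bonds break, a carbon-carbon single bond becomes a double bond and a carbon-carbon double bond becomes a single bond; its fellow members are steps that start from two molecules, from a public data set, recomputed here. For the class it counts which bonds change and which of them share an atom, nothing else in the molecules; no member has more than 10 non-hydrogen atoms. One molecule is propene, whose double bond joins C5 to C8. C5 bears a methyl group and one hydrogen, and C8 is a methylene end with two hydrogens. The other molecule is propylamine, a saturated carbon chain with the amino group at one end. C9 carries that amino group, H9 and one further hydrogen; its neighbour C7 carries the methyl group, H7 and one further hydrogen. H9-C9 breaks and C5-H9 forms, which places H9 on the methyl-bearing carbon of propene. H7-C7 breaks and C8-H7 forms, which places H7 on the methylene end. C5-C8 drops to a single bond, and propene becomes propane, in which C5 bears two hydrogens and C8 is a methyl carbon. C9-C7 rises to a double bond, and the amine becomes an enamine, with the amino and methyl groups on the same side of the new double bond as drawn. B3LYP-D3(BJ)/def2-SVP, gas phase, for energies, geometries and harmonic frequencies alike; in this class two molecules meet at the saddle point, and both barriers count from the separated molecules. No vibration is ever at rest; what all of them keep at absolute zero is the zero-point energy, and its change enters the barrier. In electronic energy the barrier is 41.1 kcal/mol, with zero-point energy 37.7 kcal/mol: this step's correction comes to -3.4 kcal/mol. 74 steps of the class are counted: their median correction is -3.3 kcal/mol, and four of five run from -4.0 kcal/mol to -2.7 kcal/mol; this step's correction lies inside that range. On a further step of the class take 3.3 kcal/mol off the electronic barrier and keep a margin of 0.7 kcal/mol: that held in at least four of five counted steps. 41.1 kcal/mol less 3.3 kcal/mol leaves 37.8 kcal/mol; computed: 37.7 kcal/mol; the gap, 0.1 kcal/mol, lies inside the margin. B3LYP-D3(BJ)/def2-SVP puts this step's electronic barrier too low: on the same geometries ωB97M-V/def2-TZVP gives 51.0 kcal/mol.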